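How high is the climb when one methyl group moves from a positively charged nitrogen to an anion? The reaction as drawn is `[F-:6].C[N+:9](C)(Cc1ccc(C#N)cc1)[CH3:3]>>[F:6][CH3:3].C[N:9](C)Cc1ccc(C#N)cc1`. The step drawn here, read from left to right, is a bimolecular nucleophilic substitution at an onium salt by an anion. Partner A is `[F-:6]`, which bears F6, and partner B is `C[N+:9](C)([CH3:3])Cc1ccc(C#N)cc1`, which bears C3 and N9.

N9 carries four carbon groups: C3, two further methyl groups, and a methylene that links it to a benzene ring with a cyano group para to that methylene. N9 bears the formal plus charge, and F6 bears the formal minus charge. One bond forms, F6-C3, and one breaks, C3-N9. C3 has nitrogen as its neighbour on the left and fluorine on the right. The drawn structures keep the ring, the cyano group, the methylene link to N9 and the two further methyl groups on both sides. The products are neutral: `CF` and `CN(C)Cc1ccc(C#N)cc1`.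

That leaves three questions. How long are the two bonds at the top of the path? How far has each come there? Which way does charge move?

The optimised saddle point, with a single imaginary frequency of 590i cm-1, has 1.84 Å for F6-C3 and 2.04 Å for C3-N9 at the transition state. For scale, C3-N9 starts from a C3-N9 distance of 1.50 Å at the reactant end of the path, and F6-C3 ends at an F6-C3 distance of 1.41 Å at the product end of the path.

The charges are IAO charges and the bond orders are of Wiberg's kind, in the IAO basis, at B3LYP-D3(BJ)/ma-def2-SVP (with p functions on hydrogen). In those terms the saddle point has an F6-C3 bond order of 0.41 at the transition state and a C3-N9 bond order of 0.42. F6-C3 has made 47% of its change in bond order, and C3-N9 has made 57% of its change in bond order. On average the two forming and breaking bonds stand at 52% of their change in bond order, and the transition state is central. The path has a single stage; the structure at the top has a synchronicity of 0.91 at the transition state.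

Now the charge. Partner A has given up 0.30 e of charge at the transition state, and partner B has taken up 0.30 e of charge at the transition state. The calculation has F6 with a charge of -0.92 e at the reactant end of the path and F6 with a charge of -0.70 e at the transition state. On the nitrogen it has N9 with a charge of 0.09 e at the reactant end of the path and N9 with a charge of -0.10 e at the transition state.

That brings us to the height of the climb. Unless something else is named, an energy here is a free energy (low modes after Grimme, 1 atm) at M06-2X/def2-TZVP on geometries from B3LYP-D3(BJ)/ma-def2-SVP (with p functions on hydrogen) in a conductor-like polarizable continuum model of acetonitrile, and a barrier is counted from the complex of the two partners; the geometries were optimised in that medium too. The attack of partner A on C3 meets a barrier in free energy (low modes after Grimme, 1 atm) above the complex of the two partners at M06-2X/def2-TZVP//B3LYP-D3(BJ)/ma-def2-SVP (with p functions on hydrogen) in a conductor-like polarizable continuum model of acetonitrile that comes to 28.1 kcal/mol.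

Where does the step end? The path closes with a reaction energy of 0.7 kcal/mol in free energy (low modes after Grimme, 1 atm) between the minima at the two ends of the path at M06-2X/def2-TZVP//B3LYP-D3(BJ)/ma-def2-SVP (with p functions on hydrogen) in a conductor-like polarizable continuum model of acetonitrile.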